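The bonds to be made and broken are read from the labels of `C[C:4]1=[CH:9][C@H:5]2[O:7][C:3](=O)[C@:8]1(C(F)(F)F)[CH:2]=[CH:1]2>>O=[C:3]=[O:7].C[c:4]1[c:8](C(F)(F)F)[cH:2][cH:1][cH:5][cH:9]1`: C8-C3 breaks and C5-O7 breaks. As drawn, from left to right, this step is a retro-Diels-Alder loss of carbon dioxide from the bicyclic adduct of a 2-pyrone and an alkyne. In the reactant, a six-membered carbocycle runs through C8, C4, C9, C5, C1 and C2, with double bonds at C4-C9 and C2-C1. A lactone bridge of two atoms, O7 and C3, spans the bridgeheads C5 and C8: O7 is bonded to C5, and C3, a carbonyl carbon, is bonded to C8. Bridgehead C8 bears the trifluoromethyl group and has no hydrogen; its other bonds run to C2, C3 and C4. Bridgehead C5 bears one hydrogen and is bonded to C1, C9 and O7. C4 bears the methyl group, while C9, C2 and C1 each bear one hydrogen. With both bonds broken, C3 and O7 leave with the carbonyl oxygen as carbon dioxide, in which O7-C3 rises to a double bond. The six-membered carbocycle is now a benzene ring, with the trifluoromethyl group on C8 and the methyl group on the neighbouring C4. Both barriers count from the reactant at its lowest located minimum, at B3LYP-D3(BJ)/def2-SVP in the gas phase, with geometries and harmonic frequencies of that level; in this class one molecule passes through the saddle point. To the electronic barrier is added the change in zero-point energy, the energy that a molecule's vibrations keep even at absolute zero. -1.7 kcal/mol: that is the correction of this step, whose barrier is 14.2 kcal/mol in electronic energy and 12.5 kcal/mol with zero-point energy. 356 steps of the class are counted: their median correction is -1.7 kcal/mol, and four of five run from -1.9 kcal/mol to -1.5 kcal/mol; this step's correction lies inside that range. An estimate for a further step of the class: its electronic barrier with 1.7 kcal/mol taken off, give or take 0.2 kcal/mol; at least four counted steps in five bear that out. Checked on this step itself: 12.5 kcal/mol from the rule, 12.5 kcal/mol from the calculation, a distance of 0.0 kcal/mol, inside the margin.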